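`COC(=O)[C:3]1=[C:6]([N+](=O)[O-])[C@@H:7]2CC[C@H:8]1[C:5]2=[O:2]`

A nitro group sits on C6 and a methyl ester group on C3, and these two carbons share a double bond in a bridged ketone; C6 is bonded to the bridgehead C7, C3 to the bridgehead C8, and each bridgehead carries one hydrogen: `COC(=O)[C:3]1=[C:6]([N+](=O)[O-])[C@@H:7]2CC[C@H:8]1[C:5]2=[O:2]>>COC(=O)[C:3]1=[CH:8]CC[CH:7]=[C:6]1[N+](=O)[O-].[C-:5]#[O+:2]`.

The step drawn here, read from left to right, is a cheletropic loss of carbon monoxide from a cyclic ketone to a diene.

The ketone carbon C5 forms a one-carbon bridge between C7 and C8, and it bears O2. Another bridge runs from C7 to C8 through two methylene carbons, and the pair C6 and C3 makes up the remaining one. C7-C5 breaks and C8-C5 breaks. C5 leaves with O2 as carbon monoxide, drawn with a triple bond between the two atoms, a formal negative charge on C5 and a formal positive charge on O2; in the ketone, C5-O2 is a double bond. C7-C6 rises to a double bond, C3-C8 rises to a double bond, and C6-C3 drops to a single bond. The diene of the product lies in a six-membered ring and ends at C7 and C8, each with its one hydrogen; its inner carbons, C6 and C3, bear the nitro and ester groups.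

All barriers rest on electronic energies from B3LYP-D3(BJ)/def2-SVP; a barrier is counted from the reactant at its lowest located minimum; the structures are the gas-phase ones throughout, and a solvent model is laid on them in single-point calculations. The barrier of this step is 31.3 kcal/mol in the gas phase, 31.8 kcal/mol in a conductor-like polarizable continuum model of acetonitrile: a change of +0.5 kcal/mol. With 453 steps of this class counted, this change of medium moves the barrier by +1.9 kcal/mol in the median; +1.0 kcal/mol to +2.4 kcal/mol covers eight of ten steps; this step, itself counted, lies below that span. As for a further step of this class, the barrier in the gas phase plus 1.9 kcal/mol serves as the estimate of the one in the conductor-like model of acetonitrile; that estimate has a margin of 0.9 kcal/mol (so far does the span reach from its median); the margin takes up the spread of the shift: how near a continuum model comes to a real solvent is another matter. Carried out on this step, the rule gives 31.3 kcal/mol plus 1.9 kcal/mol, that is 33.2 kcal/mol; in the conductor-like model of acetonitrile the calculation finds 31.8 kcal/mol, so that 1.4 kcal/mol lies between the two, outside the margin; the barrier in the gas phase, left as it is, lies 0.5 kcal/mol from the value computed in the conductor-like model of acetonitrile: nearer than the rule's estimate.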